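Look at the groups on the reacting atoms in `COC(=O)[C:5](/[CH:3]=[N:6]/c1ccccc1F)=[N+:4]=[N-:2]>>COC(=O)[c:5]1[cH:3][n:6](-c2ccccc2F)[n:2][n:4]1`. As drawn, from left to right, this step is a ring closure of an alpha-diazoimine to a 1,2,3-triazole.

In the open-chain reactant, C5 carries the methyl ester group and the diazo group, and its third neighbour is C3. C3 bears one hydrogen and is the carbon of the imine, double-bonded to N6. N6 carries a phenyl ring with a fluorine on the ring carbon next to the point of attachment. The diazo group runs from C5 through N4 to the end nitrogen N2, with a formal plus charge on N4 and a formal minus charge on N2. N2 has no substituent, and N4 is its one neighbour in the reactant.

The product holds a five-membered ring of two carbons and three nitrogens, and no atom in it carries a formal charge as drawn. N6-N2 forms and closes that ring. N6-C3 drops to a single bond, and N6 ends up with three single bonds: to C3, to N2 and to the aryl ring. C3-C5 rises to a double bond and C5-N4 drops to a single bond in the drawing of the product with alternating single and double bonds.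

One level serves throughout, B3LYP-D3(BJ)/def2-SVP, and the energies are electronic; the structures are the gas-phase ones throughout, and a solvent model is laid on them in single-point calculations; every barrier is taken from the reactant at its lowest located minimum. In a conductor-like polarizable continuum model of acetonitrile this step's barrier is 6.9 kcal/mol; in the SMD (solvation model based on density) continuum model of acetonitrile it is 6.3 kcal/mol; the shift with the change of model is -0.6 kcal/mol. Looking at all 92 counted steps of this class, the shifts centre on a median of -0.6 kcal/mol, with eight of ten inside -0.7 kcal/mol to -0.4 kcal/mol; this step belongs to those counted and lies within that span. With a further step of the class in view, the class's rule gives that step's barrier in the SMD model of acetonitrile as the one in the conductor-like model of acetonitrile less 0.6 kcal/mol; the margin that goes with the estimate is 0.2 kcal/mol, the span's greatest distance from the median; such a margin leaves each model's own error aside. For the step at hand, 6.9 kcal/mol less 0.6 kcal/mol gives 6.3 kcal/mol, the very value computed in the SMD model of acetonitrile, to the tenth; the barrier in the conductor-like model of acetonitrile, left as it is, lies 0.6 kcal/mol from the value computed in the SMD model of acetonitrile.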